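Four bonds have to change in `C[C@H:5]1[CH2:8][CH:6]=[N:4]1>>C/[CH:5]=[N:4]\[CH:6]=[CH2:8]`, and they are best named by their atoms. C8-C5 breaks. C8-C6 rises to a double bond, N4-C5 rises to a double bond, and C6-N4 drops to a single bond. No pair of atoms becomes newly bonded: three of the four connections survive, with a different bond order.

The reactant `C[C@H:5]1[CH2:8][CH:6]=[N:4]1` is a four-membered ring carrying one methyl group. Within that ring, C5 bears the methyl group and one hydrogen and is bonded to N4 and C8. C8 is a methylene carbon bonded to C5 and C6. C6 bears one hydrogen and is doubly bonded to N4, which carries no hydrogen. Read around the ring, the sequence is C5, C8, C6, N4 and back to C5, so every ring bond is one of the four that change. C8-C5 and C6-N4 share no atom, and neither do C8-C6 and N4-C5.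

The product `[CH2:8]=[CH:6]/[N:4]=[CH:5]\C` is an open chain with the atoms in the order C8, C6, N4, C5, and the methyl carbon at its far end. Its two double bonds, C8-C6 and N4-C5, are separated by the single bond C6-N4. C8 is now a methylene end, and C5 carries the methyl group and one hydrogen as it did in the ring. Each carbon keeps its hydrogen atoms, so no hydrogen shifts in this step. The drawing gives C5 a defined configuration in the reactant and N4-C5 a defined geometry in the product.

The step drawn here, read from left to right, is a four-electron ring opening of a 1-azetine.

Several things are open. How high is the barrier to this change? Where on the path does the transition state lie? Do the bonds change in one stage or in several? And where does the open chain stand in energy against the ring?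

Energies are given in electronic energy at B3LYP-D3(BJ)/def2-SVP in the gas phase, unless something else is named, and a barrier is counted from the minimum at the reactant end of the path. By bond order is meant the Wiberg bond order in the IAO basis.

Near the reactant end, the atoms to look at are C8 and C5. 4% into the stretch of the path in which the bonds change, the electronic energy at B3LYP-D3(BJ)/def2-SVP in the gas phase stands at 14.8 kcal/mol above the minimum at the reactant end of the path; C8-C5 is 1.79 Å long (bond order 0.92).

The next place to look at is the top of the climb. The transition state lies at 45% of the stretch of the path in which the bonds change. For the climb to this saddle point, the calculation gives a barrier in electronic energy above the minimum at the reactant end of the path at B3LYP-D3(BJ)/def2-SVP in the gas phase that comes to 37.5 kcal/mol. Beside it stands a barrier in electronic energy above the minimum at the reactant end of the path at ωB97M-V/def2-TZVP//B3LYP-D3(BJ)/def2-SVP in the gas phase that comes to 40.8 kcal/mol.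

How far have the bonds come at the saddle point? Judged by how far the bond changes have come, the transition state is central. And in how many stages does the change run? Along the path the bonds change in one stage. At what point of the stretch does the breaking bond pass the middle of its change? C8-C5 reaches half of its change at 48% of the stretch of the path in which the bonds change.

Beyond the transition state, C8 and C5 remain the atoms to look at. 73% into the stretch of the path in which the bonds change, the electronic energy at B3LYP-D3(BJ)/def2-SVP in the gas phase stands at 26.8 kcal/mol above the minimum at the reactant end of the path; C8-C5 is 2.38 Å long (bond order 0.22). The point at 73% of that stretch is not the path's end: its energy stands 33.7 kcal/mol above the minimum at the product end of the path. The step comes with a -6.9 kcal/mol reaction energy in electronic energy between the minima at the two ends of the path at B3LYP-D3(BJ)/def2-SVP in the gas phase.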